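Start with the groups on the reacting atoms, as drawn: `[CH3:9][OH:8].c1ccc([C:7](C2CC2)=[O:4])cc1>>[CH2:9]=[O:8].c1ccc([C@H:7](C2CC2)[OH:4])cc1`. The step drawn here, read from left to right, is an uncatalysed transfer of two hydrogens from an alcohol to a carbonyl group.

The alcohol is methanol. It has one carbon, C9, and one hydroxyl group, made up of O8 and its hydrogen H8. C9 carries three hydrogens, one of them named H9, and its fourth bond goes to O8. There is no carbon neighbour on C9 and no ring anywhere in this molecule.

The carbonyl partner is a ketone, with C7 double-bonded to O4. C7 carries two carbon groups and no hydrogen. One group is a phenyl ring of six carbons, joined to C7 through one ring atom. The other is a cyclopropyl ring of three carbons, also joined to C7 through one ring atom. O4 has C7 as its one neighbour and carries no hydrogen.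

Six atoms take part in the bond changes: C9, O8 and H9 from methanol, H8 from its hydroxyl group, and C7 and O4 from the ketone. Two bonds must form and two must break, and all four involve a named hydrogen. H9 passes from carbon to carbon: H9-C9 breaks and H9-C7 forms. H8 passes from oxygen to oxygen: O8-H8 breaks and H8-O4 forms. Between the heavy atoms, C9-O8 rises to a double bond and C7-O4 drops to a single bond. No bond changes inside the phenyl ring or the cyclopropyl ring, and the two unnamed hydrogens stay on C9.

What is new on the right is formaldehyde and a secondary alcohol. In the alcohol, C7 bears the former H9 and a hydroxyl group beside its two rings, four different groups, and the drawing fixes one of the two mirror-image forms.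

Both barriers count from the separated molecules, at B3LYP-D3(BJ)/def2-SVP, with geometries and harmonic frequencies of that level, as ideal gases at 298.15 K and 1 atm each; in this class two molecules meet at the saddle point. Added here are the changes in zero-point energy and thermal enthalpy and the entropy term, which is minus the temperature times the change in entropy. The barrier goes from 25.3 kcal/mol in electronic energy to 34.5 kcal/mol in free energy: by +9.2 kcal/mol. Two molecules become one unit at the saddle point, so free motion turns into vibration: the entropy term alone comes to +12.9 kcal/mol. Over 91 counted reactions of the class: a median of +9.7 kcal/mol, +8.9 kcal/mol to +10.4 kcal/mol for four in five; here it lies inside that range. Adding 9.7 kcal/mol to the electronic barrier of each of these reactions gave the one in free energy to within 0.8 kcal/mol in at least four cases in five: the margin to keep. 25.3 kcal/mol plus 9.7 kcal/mol makes 35.0 kcal/mol; computed: 34.5 kcal/mol; the gap, 0.5 kcal/mol, lies inside the margin. On the same geometries the more reliable ωB97M-V/def2-TZVP gives this step an electronic barrier of 34.0 kcal/mol.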